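The forecaster thought first of a ring closing between the two molecules of this step. As drawn, the step is `Cl/[CH:8]=[CH:9]/[CH:5]=[CH2:3].COc1ccccc1[CH:7]=[O:1]>>COc1ccccc1[C@@H:7]1[CH2:3][CH:5]=[CH:9][C@@H:8](Cl)[O:1]1`. The step drawn here, read from left to right, is a hetero-Diels-Alder reaction of a diene with a heterodienophile. Partner A is `[CH2:3]=[CH:5]/[CH:9]=[CH:8]/Cl`, which bears C3, C5, C8 and C9, and partner B is `COc1ccccc1[CH:7]=[O:1]`, which bears O1 and C7. C3 is the unsubstituted methylene end of partner A, and C8 is the end that carries chlorine. C5 and C9 lie between them. C7 is the carbonyl carbon of partner B, O1 is its oxygen, and C7 also bears the ortho-methoxyphenyl group. Two bonds form, C3-C7 and C8-O1, and the product holds a six-membered ring of O1, C7, C3, C5, C9 and C8. In the drawing, C3-C5 and C9-C8 drop to single bonds, C5-C9 rises to a double bond, and C7-O1 drops to a single bond. In the product, C8 carries both chlorine and O1.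

The forecaster reasoned that electrons would flow from the four-carbon chain of partner A into the carbonyl group of partner B. It inferred that C7 would then be the electrophilic site. The forecaster expected the C3-C7 bond to run well ahead of the C8-O1 bond at the transition state. The charge left behind on the chain should collect at C8, and the chlorine there should share a lone pair with that centre. That sharing was thought to let the oxygen lag further. The forecaster pictured a short C3-C7 distance at the transition state and a C8-O1 distance that would still be long. The ortho-methoxyphenyl group was thought to be a mild donor that would leave the acceptor power of the carbonyl group largely intact. The forecaster argued that a carbonyl group with no acid activation would react sluggishly in the gas phase. It guessed the barrier from that sluggishness. The forecaster assumed that the chain would have only partly flattened toward its product shape. The forecaster concluded that one advanced bond, one unadvanced bond and this partial flattening would make a central transition state overall.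

The saddle point of the step carries a single imaginary frequency of 544i cm-1, and the reacting atoms form a ring of six atoms on the exo path. The optimised structure has a C3-C7 distance of 2.09 Å at the transition state, and the path ends with a C3-C7 distance of 1.53 Å at the product end of the path. The blind forecast of 2.05 Å for C3-C7 at the transition state was 0.04 Å too short, which counts as a hit. The carbon-oxygen contact appears in the same structure with a C8-O1 distance of 1.94 Å, and the path ends with a C8-O1 distance of 1.37 Å at the product end of the path. The blind forecast of 2.55 Å for C8-O1 at the transition state was 0.61 Å too long. Turning to the motion across the saddle point, of the stretching of the two forming bonds in the imaginary mode, C3-C7 makes up 57%; of the stretching of the two forming bonds in the imaginary mode, C8-O1 makes up 43%.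

The height of the climb is the next question. Energies are given in electronic energy at ωB97M-V/def2-TZVP//B3LYP-D3(BJ)/def2-SVP in the gas phase and a barrier is counted from the separated molecules, unless something else is named. For the overall step the calculation gives a -30.1 kcal/mol reaction energy at ωB97M-V/def2-TZVP//B3LYP-D3(BJ)/def2-SVP in the gas phase, in electronic energy, between the separate, relaxed molecules of the two sides. The frontier orbitals of the isolated partners offer a comparison: the gap from the HOMO of partner A to the LUMO of partner B at B3LYP-D3(BJ)/def2-SVP, 4.7 eV, is smaller than the gap from the HOMO of partner B to the LUMO of partner A at B3LYP-D3(BJ)/def2-SVP, 5.3 eV. The cost of reaching the saddle point divides between the two molecules and their mutual attraction: the 27.9 kcal/mol of electronic energy to distort partner A, the 13.0 kcal/mol of electronic energy to distort partner B and the electronic interaction energy of -19.9 kcal/mol between them add up to the barrier of 21.0 kcal/mol in electronic energy above the separated molecules at B3LYP-D3(BJ)/def2-SVP in the gas phase. Two continuum media enter next. The barrier, counted from the separated molecules, rises by 1.6 kcal/mol on the way from the gas phase into a conductor-like polarizable continuum model of acetonitrile, at B3LYP-D3(BJ)/def2-SVP, in electronic energy. The barrier, counted from the separated molecules, moves by 0.9 kcal/mol on the way from the gas phase into a conductor-like polarizable continuum model of toluene, at B3LYP-D3(BJ)/def2-SVP, in electronic energy: the two values count as about the same. The choice of functional is the remaining question. Level after level on the same structures (the saddle point and the minima on both sides, from B3LYP-D3(BJ)/def2-SVP), the barrier in electronic energy above the separated molecules in the gas phase reads 21.0 kcal/mol at B3LYP-D3(BJ)/def2-SVP, 23.9 kcal/mol at M06-2X/6-311+G(d,p), 21.2 kcal/mol at PBE0-D3(BJ)/def2-TZVP, 24.8 kcal/mol at ωB97X-D/def2-SVP and 25.5 kcal/mol at ωB97M-V/def2-TZVP. The blind forecast of 27.0 kcal/mol for the barrier in electronic energy above the separated molecules at ωB97M-V/def2-TZVP//B3LYP-D3(BJ)/def2-SVP in the gas phase was 1.5 kcal/mol too high, which counts as a hit.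

How far the bonds have come is the last matter to settle. By bond order is meant the Wiberg bond order in the IAO basis, by charge the IAO charge, at B3LYP-D3(BJ)/def2-SVP. For the two forming bonds, the bond order of C3-C7 at the transition state, 0.45, and that of C8-O1, 0.41, are about the same. The two double bonds of the chain appear in the same structure with a bond order of 1.40 for C3-C5 at the transition state and a bond order of 1.37 for C9-C8. Beside them the calculation has a bond order of 1.46 for C5-C9 and a bond order of 1.38 for C7-O1. Between the two molecules, partner A has given up 0.19 e of charge at the transition state, and partner B has taken up 0.19 e of charge at the transition state. Measured bond by bond, C3-C7 stands at 46% of its change in bond order at the transition state, and C8-O1 stands at 38% of its change in bond order. The two forming bonds have made 42% of their change in bond order on average, with a synchronicity of 0.91 at the transition state. The blind forecast that the transition state would be central holds: this is a central transition state.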